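`[CH:4]#[N+:9][CH2-:1].c1coc([C:6]#[CH:8])c1>>c1coc([C:6]2=[CH:8][CH2:1][N:9]=[CH:4]2)c1`

`O=[N+]([O-])c1ccc([C:4]#[N+:9][CH2-:1])cc1.c1coc([C:6]#[CH:8])c1>>O=[N+]([O-])c1ccc([C:4]2=[N:9][CH2:1][CH:8]=[C:6]2c2ccco2)cc1`

Read from left to right, both reactions drawn here are of one class: each is a 1,3-dipolar cycloaddition of a nitrile ylide to an alkyne.

Same in both: the alkyne partner and the three-atom core of the ylide. The alkyne is a furan with an ethynyl arm on the ring carbon next to the ring oxygen; C6 is the alkyne carbon bonded to the furan, and C8 is the terminal alkyne carbon, which carries a hydrogen. The ylide core runs C4, N9, C1: C4 is triple-bonded to N9, which has a formal plus charge, and N9 is single-bonded to C1, a methylene carbon with a formal minus charge. The hydrogen member and the 4-nitrophenyl member make the same two bonds: C4-C6 forms and C1-C8 forms. Nothing breaks as drawn, and C6-C8 drops from a triple to a double bond.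

The one change is the group on C4. In the hydrogen member, C4 carries a hydrogen; in the 4-nitrophenyl member, it carries a benzene ring with a nitro group at the position opposite the attachment. The changed group sits directly on a reacting atom, one that gains a bond. The nitro group lies across the benzene ring from C4.

Each product has a new five-membered ring with one nitrogen in it. Around that ring the atoms run C4, N9, C1, C8, C6, with a double bond between C4 and N9 and another between C8 and C6. C1 is still a methylene carbon, the furan stays on C6, and C4 keeps its hydrogen or its 4-nitrophenyl group.

Two barriers that lie 1.0 kcal/mol or less apart count as too close to call; a barrier means, for both members, the height above the separated molecules; the geometries come from B3LYP-D3(BJ)/def2-SVP for both kinds of energy, the harmonic frequencies from the same level; the level B3LYP-D3(BJ)/def2-SVP and the gas phase apply to every barrier here; zero-point-corrected means that the zero-point energy of the harmonic vibrations is added to the electronic energy. In electronic energy the calculation gives 5.0 kcal/mol for the hydrogen member and 2.1 kcal/mol for the 4-nitrophenyl member; the 4-nitrophenyl member's is the lower by 2.9 kcal/mol. The hydrogen member comes to a barrier of 5.9 kcal/mol in the zero-point-corrected energy, the 4-nitrophenyl member to one of 2.6 kcal/mol; the gap is 3.3 kcal/mol, and the lower barrier is the 4-nitrophenyl member's. Between electronic energy and the zero-point-corrected energy the two barriers move by +0.9 kcal/mol (the hydrogen member) and +0.5 kcal/mol (the 4-nitrophenyl member): the gap (the 4-nitrophenyl member's barrier less the hydrogen member's) goes from -2.9 kcal/mol to -3.3 kcal/mol and so moves by 0.4 kcal/mol. Over 136 counted pairs, made of 153 reactions of this class, the same change of the kind of energy moves a barrier by 0.9 kcal/mol in the median and a pair's gap by 0.2 kcal/mol, sizes without sign; eight of ten gaps move by 0.4 kcal/mol or less; among the 99 pairs with a called gap in electronic energy the order is the same in the zero-point-corrected energy for 94, the other way round for none and too close to call for 5; this pair is one of those counted. As for a further pair of this class, the estimate of the gap in the zero-point-corrected energy is the gap in electronic energy, to within 0.4 kcal/mol in eight cases of ten; against a gap's 0.2 kcal/mol, a barrier's own median move is 0.9 kcal/mol: twice as much or more; none of these numbers says how accurate the harmonic treatment is. This pair's own move of the gap, 0.4 kcal/mol, lies within the 0.4 kcal/mol that covers eight cases of ten; and the order stands: the lower barrier is the 4-nitrophenyl member's in electronic energy and in the zero-point-corrected energy.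

How often such an estimate holds was counted on some computed cases of the class; for further cases it may hold less often.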